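`C/[N+:5]([CH2-:4])=[CH:9]\C#N.CC[C:8]#[CH:1]`

What does putting a trifluoromethyl group on the triple bond in place of an ethyl group do to this ring-forming step?

Begin with the one thing that differs. The two reactions share the same first reactant, `[CH2-]/[N+](C)=C/C#N`, and a triple bond with one hydrogen-bearing end. The group on C8 is the single change: ethyl in `C#CCC`, trifluoromethyl in `C#CC(F)(F)F`.

Now read the bonds off the whole reaction, `C/[N+:5]([CH2-:4])=[CH:9]\C#N.CC[C:8]#[CH:1]>>CC[C:8]1=[CH:1][C@@H:9](C#N)[N:5](C)[CH2:4]1`. C4, the methylene end, bonds to C8, and C9, the carbon carrying the cyano group, bonds to C1. So C4-C8 and C9-C1 are two new bonds, and the changed group stands directly on C8, an atom that gains a bond. C1-C8 drops to a double bond, and N5-C9 drops to a single bond. The products, `CCC1=C[C@@H](C#N)N(C)C1` and `CN1CC(C(F)(F)F)=C[C@H]1C#N`, each hold a five-membered ring.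

Several questions are open. How high is the barrier with each group? How far has the new bond at C8 come in each transition state? And the new bond at C1? What charge do C8 and C1 carry on the way? Where does each step end?

A word on the energies before any appear: barriers are counted from the separated molecules; unless something else is named they are given in electronic energy, in the gas phase, at ωB97M-V/def2-TZVP//B3LYP-D3(BJ)/def2-SVP. In the calculation, going from the trifluoromethyl member to the ethyl member raises the barrier in electronic energy above the separated molecules at ωB97M-V/def2-TZVP//B3LYP-D3(BJ)/def2-SVP in the gas phase by 7.0 kcal/mol, from -3.3 kcal/mol to 3.7 kcal/mol.

Now look inside each transition state, with one more convention: charges are IAO charges and bond orders are Wiberg bond orders in the IAO basis, at B3LYP-D3(BJ)/def2-SVP. The group stands on C8. The bond to ask about next is C4-C8: how far has it come? The share of its change in bond order that C4-C8 has made at the transition state of the trifluoromethyl member, 18%, is smaller than that at the transition state of the ethyl member, 25%. Within each member, how do the two new bonds stand against each other? C4-C8 and C9-C1 are about equally far along at the transition state of the ethyl member, and at the transition state of the trifluoromethyl member, C9-C1 and C4-C8 are about equally far along. And where on the path do these saddle points lie? The transition state is early in both members.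

The other new bond, C9-C1, forms one atom along from the group, and C9 and C4 both come from the shared reactant. The two members are about the same in the share of its change in bond order that C9-C1 has made, the charge on C9 and the charge on C4, all at the transition state.

Where does each step end? The reaction energy in electronic energy between the separate, relaxed molecules of the two sides at ωB97M-V/def2-TZVP//B3LYP-D3(BJ)/def2-SVP in the gas phase for the trifluoromethyl member, -83.9 kcal/mol, is lower than that for the ethyl member, -77.5 kcal/mol.

The charges on C8 and C1 remain, the two atoms of the former triple bond. The charge on C8 at the transition state of the ethyl member, -0.06 e, is more positive than that at the transition state of the trifluoromethyl member, -0.14 e. One atom along, the charge on C1 at the transition state of the trifluoromethyl member, -0.17 e, is more positive than that at the transition state of the ethyl member, -0.26 e.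

How does the charge on C1 go with the barrier in this pair?

In this pair the lower barrier in electronic energy above the separated molecules at ωB97M-V/def2-TZVP//B3LYP-D3(BJ)/def2-SVP in the gas phase goes with the less negative charge on C1 at the transition state.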